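As drawn in `FC(F)(F)c1cccc([C:4]#[N+:9][CH2-:1])c1.CN(C)[C:6]#[N:2]>>CN(C)[C:6]1=[N:2][CH2:1][N:9]=[C:4]1c1cccc(C(F)(F)F)c1`, C4 bears a phenyl ring with a trifluoromethyl group at a meta position, and C6 bears a dimethylamino group. As drawn, from left to right, this step is a 1,3-dipolar cycloaddition of a nitrile ylide to a cyano group.

The nitrile ylide is a chain of three heavy atoms, C4, N9 and C1. C4 is joined to N9 by a triple bond, and N9 is joined to C1 by a single bond. N9 carries the formal positive charge. C1, a methylene end with two hydrogens, carries the formal negative charge. The other molecule is uncharged: its cyano group consists of C6 triply bonded to N2, with the nitrogen of the dimethylamino group bonded directly to C6. N2 is the terminal atom of this molecule and bears no substituent.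

Two bonds form between the molecules. C4-C6 joins the aryl-bearing end of the ylide to the cyano carbon, and C1-N2 joins the methylene end of the ylide to the cyano nitrogen. C6-N2 drops to a double bond. The product is uncharged at every atom as drawn. New in it is a five-membered ring in which C1 is a methylene carbon between N2 and N9, C4 bears the aryl ring and is doubly bonded to N9, and C6 bears the dimethylamino group and is doubly bonded to N2.

Harmonic frequencies, geometries and energies all come from B3LYP-D3(BJ)/def2-SVP; ideal gases, 1 atm each, 298.15 K; both barriers are heights above the separated molecules; throughout this class two molecules meet at the saddle point. To the electronic barrier are added the changes in zero-point energy and thermal enthalpy and the entropy term, which is minus the temperature times the change in entropy. This step's barrier is 4.6 kcal/mol in electronic energy and 19.3 kcal/mol in free energy: a correction of +14.7 kcal/mol. +14.0 kcal/mol is the entropy term by itself: where two molecules moved and turned freely, one unit does so at the saddle point, and the rest has become vibration. Among 34 steps of this class the correction runs from +12.7 kcal/mol to +14.2 kcal/mol in four cases of five, with +13.3 kcal/mol as its median; the step told here lies over that range. The electronic barrier of a further step, raised by 13.3 kcal/mol, estimates the barrier in free energy; the margin, 0.9 kcal/mol, was enough for at least four in five counted steps. The rule's answer for this step is 17.9 kcal/mol, the calculated barrier 19.3 kcal/mol; they part by 1.4 kcal/mol: outside the margin.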